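`C[C:9](=[C:4]=O)[C:2](C)=[C:1]=O`

Let us draw the ring of reacting atoms before anything else: C1, C2, C9 and C4, four carbons, and all the bonding that changes in this step lies among them. The open form is `C[C:9](=[C:4]=O)[C:2](C)=[C:1]=O`. C2 and C9 each carry a methyl group and are joined to one another by a single bond as drawn. C2 is doubly bonded to C1, C9 is doubly bonded to C4, and C1 and C4 each end in a doubly bonded oxygen. So we have two ketene units joined through their substituted carbons.

The closed form is `C[c:9]1[c:4](=O)[c:1](=O)[c:2]1C`, a four-membered ring with two neighbouring carbonyl groups and two methyl groups. Reading one drawing against the other, we see that C1-C4 forms, and that is the only new bond. C2-C1 drops to a single bond, and C9-C4 drops to a single bond as well. C2-C9 rises to a double bond. Nothing breaks; the atoms stay connected as they were, plus one link across the ends.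

What do we want to know, then? How long is the gap between C1 and C4 at the start of the stretch in which the bonds change, and what does the energy stand at there? Where along that stretch does the transition state lie? How high is it? And how far has the new bond come once we are on the product side?

We need two conventions on the board. For the bonding, the bond orders are of Wiberg's kind, in the IAO basis and the charges are IAO charges. For the energies, what follows is electronic energy at B3LYP-D3(BJ)/def2-SVP in the gas phase wherever nothing else is named, with each barrier counted from the minimum at the reactant end of the path.

Now we walk along from the reactant end, and the thing to watch is the distance between the two ketene carbons. In the calculation, 5% into the stretch of the path in which the bonds change, the electronic energy at B3LYP-D3(BJ)/def2-SVP in the gas phase stands at 9.9 kcal/mol above the minimum at the reactant end of the path; C1-C4 is 2.42 Å long (bond order 0.08).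

Next we ask for the top of the path. On its position, the transition state comes at 41% of the stretch of the path in which the bonds change, and judged by how far the bond changes have come, the transition state is early. Its height comes out as a 21.1 kcal/mol barrier in electronic energy above the minimum at the reactant end of the path at B3LYP-D3(BJ)/def2-SVP in the gas phase. On the same geometries, the second level yields a 23.9 kcal/mol barrier in electronic energy above the minimum at the reactant end of the path at ωB97M-V/def2-TZVP//B3LYP-D3(BJ)/def2-SVP in the gas phase.

Is there any pause on the way, some second episode of bond change? The computed answer is that the path runs in one stage.

Past the top, we keep our eyes on the same pair of carbons and ask when the new link reaches its midpoint. Here C1-C4 is half changed at 50% of the stretch of the path in which the bonds change.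

One more stop on the product side, again looking at the ends of the chain that are now closing the ring: 72% into the stretch of the path in which the bonds change, the electronic energy at B3LYP-D3(BJ)/def2-SVP in the gas phase stands at 9.0 kcal/mol above the minimum at the reactant end of the path; C1-C4 is 1.83 Å long (bond order 0.67).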